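What sits on the reacting atoms of `[CH:7]#[N+:3][CH2-:1].CN(C)/[CH:8]=[CH:9]/C#N>>CN(C)[C@H:8]1[CH2:1][N:3]=[CH:7][C@@H:9]1C#N`? The left-hand molecule is a chain of three atoms: C7, N3 and C1. C7 carries one hydrogen and a triple bond to N3, N3 bears a formal positive charge, and C1 is a methylene end with a formal negative charge, singly bonded to N3. The other molecule is an alkene with a double bond between C8 and C9. C8 carries the dimethylamino group and one hydrogen, C9 carries the cyano group and one hydrogen, and the two groups stand trans as drawn.

Which atoms are joined in the product? C1 is bonded to C8, so the methylene end is attached to the carbon with the dimethylamino group. C7 is bonded to C9, so the carbon with the hydrogen is attached to the carbon with the cyano group. C7-C9 forms and C1-C8 forms, both in the same step.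

What becomes of the bonds already present? C9-C8 drops to a single bond. The triple bond between C7 and N3 is drawn as a double bond in the product, and the formal charges on N3 and C1 are absent there.

What does the product look like? It holds a five-membered ring that runs from C1 through C8, C9, C7 and N3 back to C1. C8 and C9 each bear four different substituents, so both are stereocentres as drawn. Every atom of the two molecules stands in the product, so the step is a ring-forming addition.

What does it cost to reach the saddle point of this addition?

No structure was relaxed in a solvent: each number there rests on single points at the gas-phase geometries and is set against the gas phase; energies are electronic, at B3LYP-D3(BJ)/def2-SVP, the barrier counted from the complex of the two partners; 0.5 kcal/mol or less counts as about the same. The calculation gives the addition a barrier of 17.8 kcal/mol in the gas phase.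

In acetonitrile the conductor-like model lowers the barrier by 0.3 kcal/mol and SMD raises it by 0.3 kcal/mol: both count as about the same as in the gas phase. In toluene the conductor-like model lowers the barrier by 0.2 kcal/mol and SMD raises it by 0.4 kcal/mol: both count as about the same as in the gas phase. Between the two solvents in the conductor-like model the barrier differs by 0.1 kcal/mol, which counts as about the same.

The charges are IAO charges. The labelled atoms as drawn are C7, N3 and C1 of the three-atom chain and C8 and C9 of the alkene, and at them C7-C9 forms, C1-C8 forms and C9-C8 drops to a single bond. Signs aside, the labelled atoms bear 0.22 e less charge at the transition state than at the reactant end of the path. Of every 100 steps computed alike whose labelled atoms bear over 0.10 e less charge, signs aside, at the transition state, acetonitrile in the conductor-like model lowers the barrier in 31, leaves it about the same in 35 and raises it in 34: this step is one of the 35 with about the same barrier; in SMD acetonitrile leaves this step's barrier about the same.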